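Look at the drawing with me: `C1(C)(CCc2c(O1)c(C(=O)C)c(O)c(c2O)[CH:6]=[O:5])C.C1C[C@@H](C(=O)[OH:8])[N:4]([C:9]2=[CH:2]COCC2)C1>>C1C(Oc2c(c(c([C@@H:6]([OH:5])[C@H:2]3COCC/[C:9]3=[N+:4]3\CCC[C@H]3C(=O)[O-:8])c(O)c2C1)O)C(=O)C)(C)C`. What sits around the reacting atoms? In the substrate, C6 is the aldehyde carbon, double-bonded to O5, and each ring carbon next to the one bearing it carries a hydroxyl group. In the pyranone proline enamine, C2 is double-bonded to C9, C9 bears N4 of the proline ring, and the carboxylic acid of that ring holds H8 on O8.

The step is an addition of a proline enamine to an aldehyde.

Which bonds change? C6-C2 forms, O5-H8 forms and H8-O8 breaks. C6-O5 becomes single, C9-C2 falls to a single bond, and N4-C9 turns into a double bond. The product carries a formal positive charge on N4 and a formal negative charge on O8.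

How high should the barrier be? The forecaster reasoned that the aldehyde would be a poor electrophile because its conjugation with the ring would be partly lost. It thought that dispersion in the assembled transition state would help. It reasoned that the proton transfer from the acid would avoid a bare alkoxide. The forecaster concluded that these factors would offset much of the cost.

And the reaction energy? The forecaster argued that exchanging a carbon-oxygen pi bond for a carbon-carbon sigma bond would be favorable. It reasoned that charge separation in the gas phase and lost conjugation would be costly. The forecaster thought that contacts between the new hydroxyl group and the carboxylate might stabilize the ion pair. The forecaster concluded that these effects would nearly cancel, leaving the step slightly uphill.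

What does the calculation say? Gas-phase electronic energy is meant, measured from the isolated molecules, except where stated. Behind both geometries and energies stands a neural network potential named OrbMol v2.

For the saddle point, you find a barrier of 7.0 kcal/mol, in electronic energy, above the separated molecules. The blind guess of 7.0 kcal/mol for the barrier in electronic energy above the separated molecules proved right to the printed digit. One starting conformer stands behind the barrier.

Now change the kind of energy. The treatment of low modes after Grimme places each vibration's entropy between that of a harmonic oscillator and that of a free rotor, closer to the rotor the softer the vibration, while zero-point energy and enthalpy stay harmonic. In free energy, you get a barrier of 22.6 kcal/mol, in free energy (low modes treated after Grimme, at 298 K and 1 atm), above the separate molecules. On the scale of free energy, the barrier from the separate molecules stands 15.6 kcal/mol above its value in electronic energy.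

Where does the count begin? Move its zero and you read a barrier of 18.9 kcal/mol, in electronic energy, above the complex of the two partners. Counting from the two partners' complex instead of the separate molecules adds 11.9 kcal/mol to the electronic barrier. With that zero, free energy gives a barrier of 19.1 kcal/mol, in free energy, above the two partners' complex.

Where does the step lead? The calculation returns a reaction energy of 4.3 kcal/mol, in electronic energy, between the minima at either end (from the complex, not from the isolated molecules). It also has a reaction energy of -7.6 kcal/mol, in electronic energy, between the separated, relaxed molecules of the two sides. The blind guess of 2.0 kcal/mol for the reaction energy in electronic energy between the separate, relaxed molecules of both sides lay 9.6 kcal/mol too high. The potential imitates ωB97M-V in def2-TZVPD. One shift fitted to DFT on like steps lowered the energy of the saddle point by three tenths of a kcal/mol. Zero-point energy is missing from the electronic energies, and a hydrogen moves in this step. A hydrogen bond that is not drawn joins a hydroxyl hydrogen of the substrate to O5 at all three points.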